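In `[CH2:3]=[N+:7]=[N-:8].CC(=O)c1ccc([C:2]#[CH:6])cc1>>CC(=O)c1ccc([C:2]2=[CH:6][CH2:3][N:7]=[N:8]2)cc1` the bonds to make are C3-C6, from the methylene carbon of the diazo molecule to the alkyne carbon that has the hydrogen on it, and N8-C2, from the end nitrogen to the alkyne carbon that carries the aryl ring. No bond breaks outright as drawn: C3-N7 drops to a single bond, and C6-C2 goes from a triple bond to a double bond. One molecule is diazomethane, the bare parent: C3 carries two hydrogens, N7 in the middle has the formal plus charge, and N8 at the end has the formal minus charge. The other is a terminal alkyne on a benzene ring: C6 carries a hydrogen, C2 is bonded straight to the ring, and an acetyl group, a ketone carbonyl with a methyl on it, sits para to C2. The product has a new ring of five atoms, two nitrogens and three carbons: C3 is now a ring methylene, C6 a ring carbon with its hydrogen, and C2 a ring carbon bearing the aryl group, with the formal charges on N7 and N8 gone.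

Of this reaction's class 48 reactions are computed by us and summarised on a card (the numbers of one class's reactions, counted together); each is, as drawn, a 1,3-dipolar cycloaddition of a diazo compound to an alkyne; without exception they pair a diazo compound with a terminal alkyne; of each the card counts the path that bonds the substituted carbon of the alkyne to the nitrogen end of the dipole. The card's reactions differ from one another in the group on the diazo carbon and the group on the triple bond; in all else that is drawn they are alike. All energies here are electronic, at ωB97M-V/def2-TZVP//B3LYP-D3(BJ)/def2-SVP in the gas phase, and a barrier is measured from the separated molecules. Half of the card's barriers lie under 15.1 kcal/mol, half over it; the middle eight tenths reach from 11.1 kcal/mol to 18.4 kcal/mol. With each member left out in turn, the median of the others misses its barrier by 2.2 kcal/mol on the mean and comes within two kcal/mol for 44% of them. Made without this reaction, the estimate is 15.1 kcal/mol. 15.8 kcal/mol is the barrier from this reaction's own calculation. That lies inside the span of the card's middle eight tenths. Estimate and calculation lie 0.7 kcal/mol apart, the estimate too low; on the mean the card errs by 2.2 kcal/mol, so this miss is the smaller. At the saddle point, for C3-C6 the card's middle eight tenths run from 2.15 Å to 2.25 Å, the card's estimate is 2.21 Å, the calculated length 2.15 Å; for N8-C2 the card's middle eight tenths run from 2.30 Å to 2.54 Å, the card's estimate is 2.38 Å, the calculated length 2.56 Å.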